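How high is the barrier for `C[C@@:2]12C(C=O)=[C:8](C)[C@@H:7]([N:4]=[N:9]1)[N:6]=[N:3]2>>C[c:2]1c(C=O)[c:8](C)[cH:7][n:4][n:9]1.[N:6]#[N:3]`, and what does its transition state look like?

The forecaster thought at once of what the right-hand side gains. The expelled nitrogen pair should tighten from a double to a triple bond, and the remaining six-membered ring should take up a complete pi system. As drawn, from left to right, this step is a retro-Diels-Alder loss of dinitrogen from the bicyclic adduct of an azine and an alkyne.

Before we go on, let us read the drawing slowly, atom by atom. C2 carries a methyl group and is bonded to N3 and N9. C7 carries one hydrogen and is bonded to N6 and N4. N3 and N6 are joined by a double bond and form one bridge between C2 and C7, and N4 and N9 are joined by a double bond and form the other. A third link between C2 and C7 runs through C8, which carries the second methyl group, and through the carbon that bears the aldehyde group; those two carbons share a double bond. The drawn changes are simple to state: C2-N3 breaks, N6-C7 breaks, and N3 and N6 leave as dinitrogen.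

With that drawing in mind, let us follow the reasoning to its end. The forecaster reasoned that the two gains should make the step extremely exothermic. The forecaster concluded that the transition state should come early. Both breaking bonds would then be stretched only slightly. The forecaster judged that the same driving force should keep the barrier low.

The forecaster argued that the two breaking bonds should differ slightly. The forecaster reasoned that C2-N3 would be the weaker bond because the methyl group on C2 should support any electron deficiency or radical-like character there. Conjugation with the neighbouring alkene should help in the same way. With only a hydrogen on C7, N6-C7 was expected to stretch slightly less. The forecaster expected C2-N3 to end up the longer of the two. The gap should stay small because the ring would want to form as a unit.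

Now let us see what the calculation has to say, starting with the energies. The level is PBE0-D3(BJ)/def2-SVP//B3LYP-D3(BJ)/def2-SVP in the gas phase, the energies are given in electronic energy with zero-point energy and a barrier is counted from the reactant at its lowest located minimum, unless something else is named. For the whole step the calculation gives a reaction energy of -51.0 kcal/mol in electronic energy with zero-point energy between the separate, relaxed molecules of the two sides at PBE0-D3(BJ)/def2-SVP//B3LYP-D3(BJ)/def2-SVP in the gas phase. The climb from the left-hand side comes next. The calculation arrives at a barrier that comes to 2.0 kcal/mol in electronic energy with zero-point energy above the reactant at its lowest located minimum at PBE0-D3(BJ)/def2-SVP//B3LYP-D3(BJ)/def2-SVP in the gas phase. The blind forecast of 13.0 kcal/mol for the barrier in electronic energy with zero-point energy above the reactant at its lowest located minimum at PBE0-D3(BJ)/def2-SVP//B3LYP-D3(BJ)/def2-SVP in the gas phase proved 11.0 kcal/mol too high.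

Let us look at the saddle point itself. It has a single imaginary frequency of 410i cm-1. C2-N3 makes up 46% of the stretching of the two breaking bonds in the imaginary mode, and N6-C7 makes up 54% of the stretching of the two breaking bonds in the imaginary mode.

Now take the two breaking bonds in turn. At C2, the bond runs from C2-N3 at 1.53 Å at the reactant end of the path to C2-N3 at 1.68 Å at the transition state. The forecast of 2.12 Å for C2-N3 proved 0.44 Å too long. At C7, the bond runs from N6-C7 at 1.52 Å at the reactant end of the path to N6-C7 at 1.69 Å at the transition state. The forecast of 2.02 Å for N6-C7 proved 0.33 Å too long. Side by side, C2-N3 at the transition state, 1.68 Å, and N6-C7, 1.69 Å, are about the same.

Lengths tell one part of the story, and for the next part, by bond order is meant the Wiberg bond order in the IAO basis, by charge the IAO charge, at B3LYP-D3(BJ)/def2-SVP. The breaking bonds show a C2-N3 bond order of 0.70 at the transition state and an N6-C7 bond order of 0.70. In the departing fragment, N3-N6 is drawn double on the left and triple on the right, and the calculation has an N3-N6 bond order of 2.21. Around the ring, three of the bonds drawn single in the reactant carry a C2-N9 bond order of 1.02, a C7-N4 bond order of 1.04 and a C7-C8 bond order of 1.09. The drawn nitrogen-nitrogen double bond in that ring carries an N4-N9 bond order of 1.82.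

As to timing, along the path N6-C7 and C2-N3 change together, and along the path the bonds change in one stage. N6-C7 and C2-N3 are about equally far along at the transition state. How much of the way has each bond covered? C2-N3 has covered 22% of the way to its product bond order at the transition state, and N6-C7 has covered 23% of the way to its product bond order. On average the two breaking bonds stand at 23% of their change in bond order. The blind forecast that the transition state would be early holds: the saddle point is early. On the same geometries the more reliable ωB97M-V/def2-TZVP gives this step a reaction energy of -61.8 kcal/mol with zero-point energy.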